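Look at the board, all of you: `COC[C:2]#[C:9][CH2:5][O:4][S:8]C(C)C>>COC[C:2](=[C:9]=[CH2:5])[S@@:8](C(C)C)=[O:4]`. What comes to mind at the very start? The forecaster thought at once that the sulfoxide product should carry a sulfur-oxygen double bond much stronger than the weak sulfur-oxygen single bond of the sulfenate.

The step drawn here, read from left to right, is a [2,3]-sigmatropic rearrangement of a propargylic sulfenate to an allenyl sulfoxide.

Now read the drawing with me. C2 and C9 are the two alkyne carbons. C2 carries the methoxymethyl group, and C9 carries the methylene carbon C5. C5 is bonded to O4, O4 to S8, and S8 to the isopropyl group. Which bonds must change? C2-S8 forms and C5-O4 breaks. You end up with an allene running through C2, C9 and C5, and with S8 bearing O4 as a sulfoxide.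

Back to the forecaster's reasoning. From that stronger bond the forecaster concluded that the step should be clearly downhill. It reasoned that a downhill step should place the transition state on the reactant side. The new carbon-sulfur bond should then still be long, and the carbon-oxygen bond should be only modestly stretched.

And the groups around the reacting atoms? The forecaster argued that the isopropyl group should make the sulfur lone pair a better nucleophile. It thought that the methoxymethyl group would make C2 a marginally better acceptor. It also thought that the two hydrogens on C5 would leave the breaking bond unhindered. The forecaster judged that shifts of this sort should be facile. The forecaster concluded with a figure for the barrier, a figure for each of the two lengths and an early transition state.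

So you have the forecast. What does the calculation give? At the saddle point it finds a single imaginary frequency of 316i cm-1. The path has a single stage.

How high is that saddle point? Here the level is ωB97M-V/def2-TZVP//B3LYP-D3(BJ)/def2-SVP in the gas phase, energies are told in electronic energy and a barrier is measured from the reactant at its lowest located minimum, save where something else is named. Now for the climb itself: the barrier in electronic energy above the reactant at its lowest located minimum in the gas phase, always with the saddle point and the minima on both sides as optimised at B3LYP-D3(BJ)/def2-SVP, comes to 19.7 kcal/mol at B3LYP-D3(BJ)/def2-SVP, 18.4 kcal/mol at B3LYP-D3(BJ)/6-31G(d), 25.8 kcal/mol at M06-2X/6-311+G(d,p), 20.0 kcal/mol at PBE0-D3(BJ)/def2-SVP and 20.9 kcal/mol at ωB97M-V/def2-TZVP. The blind forecast of 17.0 kcal/mol for the barrier in electronic energy above the reactant at its lowest located minimum at ωB97M-V/def2-TZVP//B3LYP-D3(BJ)/def2-SVP in the gas phase was 3.9 kcal/mol too low.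

And where does the path end? The calculation arrives at a reaction energy of -4.7 kcal/mol at ωB97M-V/def2-TZVP//B3LYP-D3(BJ)/def2-SVP in the gas phase, in electronic energy, between the reactant and the product, each at its lowest located minimum.

Let us go to the geometry, taking the breaking bond next. Along the path you meet a C5-O4 distance of 1.43 Å at the reactant end of the path and then a C5-O4 distance of 1.88 Å at the transition state. The forecast of 1.90 Å for C5-O4 was 0.02 Å too long, which counts as a hit.

What about the bond that forms? It is headed for a C2-S8 distance of 1.86 Å at the product end of the path, and the optimised saddle point has a C2-S8 distance of 2.24 Å at the transition state. The forecast of 2.40 Å for C2-S8 was 0.16 Å too long.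

How far have the bonds come? Charges are IAO charges and bond orders are Wiberg bond orders in the IAO basis, at B3LYP-D3(BJ)/def2-SVP. The saddle point carries a C2-S8 bond order of 0.45 at the transition state and a C5-O4 bond order of 0.48. Beside these you find a C9-C5 bond order of 1.43, an O4-S8 bond order of 1.11 and a C2-C9 bond order of 2.24.

What do the two heteroatoms do? On sulfur the calculation has 0.29 e on S8 at the reactant end of the path and then 0.67 e on S8 at the transition state. On oxygen it has -0.50 e on O4 at the reactant end of the path and then -0.66 e on O4 at the transition state.

Now look at the motion across the saddle point. C2-S8 makes up 22% of the stretching of the two forming and breaking bonds in the imaginary mode, and C5-O4 makes up 78% of the stretching of the two forming and breaking bonds in the imaginary mode.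

One last question: where does the transition state sit? C2-S8 has made 56% of its change in bond order at the transition state, and C5-O4 has made 50% of its change in bond order. The two forming and breaking bonds have made 53% of their change in bond order on average. The blind forecast that the transition state would be early does not hold: the transition state is central.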